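The forecaster thought first of a cycloaddition between two partners that should each be a poor donor toward the other. To follow that thought the atoms must be named: partner A is `[CH2:1]=[CH:8]/[CH:7]=[CH:2]/C#N`, which bears C1, C2, C7 and C8, and partner B is `CC(=O)/[CH:3]=[CH:6]/Cl`, which bears C3 and C6. As drawn, partner A is a four-carbon chain running from C2 through C7 and C8 to the methylene end C1, with the cyano group on C2. Partner B has the acetyl group on C3 and chlorine on C6. The bonds C1-C6 and C2-C3 form, and the product `CC(=O)[C@H]1[C@@H](C#N)C=CC[C@@H]1Cl` is a cyclohexene. The path considered is the endo one, with the acetyl carbonyl group s-cis to the C3-C6 double bond and the reacting atoms in a ring of six at the saddle point.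

The forecaster reasoned that the cyano group would pull electron density out of the four-carbon chain and that the acetyl group would do the same to the alkene. It reasoned that chlorine would offer hardly any help. A barrier above that of a well-paired cycloaddition was therefore expected. On the geometry, the forecaster argued that C2-C3 would join the two carbons that carry the cyano and acetyl groups, which it thought the poorer pairing in orbital terms. The forecaster assumed a smaller occupied-orbital coefficient at C2 and a larger unoccupied-orbital coefficient at C6. The bond from the methylene end to the chlorine-bearing carbon should then be the shorter of the two at the saddle point, and the other was expected to stay long. The forecaster judged that a high barrier, with one bond advanced and one still long, would make the transition state central overall.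

Geometry comes before energy. In the optimised saddle point the bond from the methylene end appears as C1-C6 at 2.05 Å at the transition state. The forecast of 2.15 Å for C1-C6 is 0.10 Å longer than the calculated value and counts as a hit. The second contact, between the two carbons that carry the cyano and acetyl groups, is found as C2-C3 at 2.47 Å. For this distance, the forecast of 2.45 Å for C2-C3 is 0.02 Å shorter than the calculated value and counts as a hit.

How far the electronic reorganisation has gone is a separate question from the distances, and it needs a convention: the bond orders are of Wiberg's kind, in the IAO basis and the charges are IAO charges, at B3LYP-D3(BJ)/def2-SVP. Within that convention, C1-C6 has made 47% of its change in bond order at the transition state, while C2-C3 has made 25% of its change in bond order. The unevenness of the six changing bonds is expressed by a synchronicity of 0.69 at the transition state. Over both new bonds, the two forming bonds have made 36% of their change in bond order on average at the transition state. On the position of the saddle point along the path, the blind forecast that the transition state would be central does not hold: the saddle point is early.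

The frontier orbitals of the two molecules bear on the pairing, and here the gap from the HOMO of partner B to the LUMO of partner A at B3LYP-D3(BJ)/def2-SVP, 4.7 eV, is smaller than the gap from the HOMO of partner A to the LUMO of partner B at B3LYP-D3(BJ)/def2-SVP, 5.2 eV.

The energies require their own convention: what follows is enthalpy at ωB97X-D/def2-TZVP on geometries from B3LYP-D3(BJ)/def2-SVP in the gas phase wherever nothing else is named, with each barrier counted from the separated molecules. Reaching the saddle-point shapes costs both molecules something, and the electronic distortion energy of partner A at B3LYP-D3(BJ)/def2-SVP in the gas phase, 20.1 kcal/mol, is larger than that of partner B, 13.9 kcal/mol. Set against these costs is an electronic interaction energy of -24.1 kcal/mol between the two distorted partners at the transition state at B3LYP-D3(BJ)/def2-SVP in the gas phase. The resulting climb is a barrier of 9.8 kcal/mol in electronic energy above the separated molecules at B3LYP-D3(BJ)/def2-SVP in the gas phase. For the ring closure as a whole the computed thermochemistry is a -36.1 kcal/mol reaction energy in enthalpy between the separate, relaxed molecules of the two sides at ωB97X-D/def2-TZVP//B3LYP-D3(BJ)/def2-SVP in the gas phase. The quantity that was asked for is a barrier of 19.6 kcal/mol in enthalpy above the separated molecules at ωB97X-D/def2-TZVP//B3LYP-D3(BJ)/def2-SVP in the gas phase. With regard to that height, the blind forecast of 27.5 kcal/mol for the barrier in enthalpy above the separated molecules at ωB97X-D/def2-TZVP//B3LYP-D3(BJ)/def2-SVP in the gas phase lies 7.9 kcal/mol over the calculated value.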